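`C[C:9]1=[C:7](Cl)[CH2:3][O:5][C:8](=O)[CH2:6]1>>C[C:9]([C:7](Cl)=[CH2:3])=[CH2:6].O=[C:8]=[O:5]`

`O=[C:8]1[CH2:6][C:9](c2cccc(Cl)c2)=[C:7](Cl)[CH2:3][O:5]1>>O=[C:8]=[O:5].Clc1cccc([C:9](=[CH2:6])[C:7](Cl)=[CH2:3])c1`

As drawn, from left to right, either reaction is a retro-hetero-Diels-Alder loss of carbon dioxide from a 3,6-dihydro-2-pyranone to a diene.

The single change between the two structures is the group on C9: a methyl group in the methyl member, a 3-chlorophenyl group in the 3-chlorophenyl member. All other atoms are common to both. Each reactant is a six-membered ring that holds one oxygen atom, a carbonyl group and one carbon-carbon double bond. Going round it, C8 is the carbonyl carbon, bonded to the ring oxygen O5 and to the methylene carbon C6; O5 is bonded to the methylene carbon C3; C3 is bonded to C7, which bears a chlorine atom; C7 is double-bonded to C9; and C9 is singly bonded to C6.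

Two bonds break in both reactions, C6-C8 and C3-O5, and the ring opens into two molecules. The drawing joins no atoms that were apart. Among the bonds that remain, C6-C9, C7-C3 and O5-C8 each rise to a double bond, and C9-C7 drops to a single bond. The changed group sits on C9, an atom that keeps its three neighbours through the reaction, whose two ring bonds both change order as drawn, and which stands next to C6, the atom that loses its bond to C8. The products are carbon dioxide, made up of C8, O5 and the carbonyl oxygen, and a diene with the chain C6, C9, C7, C3: methylene ends at C6 and C3, the chlorine atom on C7 and the changed group on C9.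

One set of geometries, from B3LYP-D3(BJ)/def2-SVP, serves both levels; the numbers compared are electronic energies in the gas phase; gaps of 1.0 kcal/mol or less are left uncalled; either member's barrier starts from the reactant at its lowest located minimum.

The methyl member's barrier stands at 41.3 kcal/mol and the 3-chlorophenyl member's at 39.4 kcal/mol at B3LYP-D3(BJ)/def2-SVP; the gap is 1.9 kcal/mol, and the lower barrier is the 3-chlorophenyl member's.

At ωB97M-V/def2-TZVP, the methyl member has a barrier of 46.1 kcal/mol and the 3-chlorophenyl member one of 45.5 kcal/mol: 0.6 kcal/mol apart, and so too close to call.

From B3LYP-D3(BJ)/def2-SVP to ωB97M-V/def2-TZVP the methyl member's barrier moves by +4.8 kcal/mol and the 3-chlorophenyl member's by +6.1 kcal/mol; the gap, the 3-chlorophenyl member's barrier less the methyl member's, goes from -1.9 kcal/mol to -0.6 kcal/mol: a move of 1.3 kcal/mol.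

Taking the counted pairs of the class together, 387 pairs of 306 reactions, a barrier's move has a median size of 5.7 kcal/mol, a gap's move one of 0.6 kcal/mol, and eight of ten gaps move by no more than 1.3 kcal/mol; the order that is called at B3LYP-D3(BJ)/def2-SVP, in 267 pairs, stands at ωB97M-V/def2-TZVP in 226, is turned round in none and is too close to call in 41; this pair is one of those counted.

As for a further pair of this class, the estimate of the gap at ωB97M-V/def2-TZVP is the gap at B3LYP-D3(BJ)/def2-SVP, to within 1.3 kcal/mol in eight cases of ten; a barrier by itself moves by 5.7 kcal/mol in the median, at least twice as far as a gap (0.6 kcal/mol); how true either level is lies outside these numbers.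

Worked on this pair: a move of 1.3 kcal/mol, within the 1.3 kcal/mol that eight of ten keep; the order of the two is called at B3LYP-D3(BJ)/def2-SVP and too close to call at ωB97M-V/def2-TZVP.

How often such an estimate holds was counted on some computed cases of the class; for further cases it may hold less often.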